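`C=[C:11](C)[NH2:7].N[CH:10]=[CH2:1]>>C=[C:11](C)[CH2:1][CH:10](N)[NH2:7]` is the first reaction, and `C[C:5](=[O:12])[NH:2][CH2:13][C:3](N)=O>>C/[C:5]([O:12][C:3](N)=O)=[NH+:2]/[CH2-:13]` is the second reaction. Which has the higher barrier, the addition of one enamine across the double bond of another or the migration of a carbamoyl group within a single diamide, and does the gap between them in electronic energy remain in free energy?

The first reaction starts from two small enamines. One is `C=[C:11](C)[NH2:7]`, a propene whose middle carbon C11 bears a methyl group, a terminal methylene group and the amino group N7. The other is `N[CH:10]=[CH2:1]`, an ethene with the amino-bearing carbon C10 at one end and the methylene carbon C1 at the other end. Two bonds form. C11-C1 forms between the two carbon skeletons, and N7-C10 forms between the amino nitrogen of the propene and the substituted carbon of the ethene. One bond breaks: C11-N7 breaks, and the amino group leaves the carbon that carried it. C10-C1 drops to a single bond. The reacting atoms C11, C1, C10 and N7 form a ring of four atoms at the saddle point. The product `C=[C:11](C)[CH2:1][CH:10](N)[NH2:7]` is one chain. In it C11 keeps its methyl group and its double bond to the terminal methylene group, C1 is a saturated methylene link, and C10 carries two amino groups, its own and N7. The isopropenyl group and the amino group, bonded to each other at the start, end on neighbouring carbons of the former ethene. New at the end is a carbon with two amino groups on it. Both enamine units are gone, and the one carbon-carbon double bond that remains has carbon neighbours alone.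

The second reaction starts from one molecule, `C[C:5](=[O:12])[NH:2][CH2:13][C:3](N)=O`, a chain with two amide groups. An acetyl group, with carbonyl carbon C5 and oxygen O12, is bonded to the nitrogen N2. N2 is bonded to the methylene carbon C13, and C13 to the carbonyl carbon C3 of a primary amide. C3-O12 forms and C13-C3 breaks: the carbamoyl group leaves the methylene carbon and arrives on the acetyl oxygen. C5-O12 drops to a single bond. In the product `C/[C:5]([O:12][C:3](N)=O)=[NH+:2]/[CH2-:13]` the oxygen O12 bridges two carbons, C5 and C3, and the bond from the acetyl carbon to nitrogen is drawn double. N2 keeps its hydrogen and bears a formal positive charge. C13, left with two hydrogens and the nitrogen for its one heavy neighbour, bears a formal negative charge. The product is one neutral structure with two opposite formal charges on adjacent atoms.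

Read off the drawings, both reactions move a group from one atom to another: an amino group from carbon to carbon in the enamine pair, a carbamoyl group from carbon to oxygen in the diamide. In both, one bond to carbon breaks, and every labelled atom keeps the count of hydrogens that it had at the start. The two differ in much else. The enamine pair contains carbon, nitrogen and hydrogen alone, while the diamide contains oxygen too. The chain made from the enamines is drawn free of formal charges, the rearranged diamide with two. Two new bonds are made in the addition and a single new bond in the migration. Two molecules end as one in the addition, and one molecule ends as one in the migration. By the count of molecules and by the atoms involved, the first reaction starts from two molecules, the second reaction from one; in neither is a hydrogen among the atoms whose bonds form or break.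

The level is ωB97M-V/def2-TZVP on geometries from B3LYP-D3(BJ)/def2-SVP in the gas phase throughout; the first reaction's barriers are counted from the separated molecules, the second's from the minimum at the reactant end of the path. Zero-point and thermal terms come from a frequency calculation at B3LYP-D3(BJ)/def2-SVP, at 298.15 K. For the first reaction, in kcal/mol: 61.5 in electronic energy, 62.2 with zero-point energy, 61.2 as an enthalpy, 74.7 as a free energy (harmonic, 1 atm), 73.0 as a free energy (low modes after Grimme, 1 M). From electronic energy to free energy, the second reaction's barrier in kcal/mol reads 73.4 (electronic energy), 71.8 (zero-point energy added), 71.1 (enthalpy), 74.4 (free energy, harmonic, 1 atm), 73.1 (free energy, low modes after Grimme, 1 M). From 1 atm to 1 M: the first reaction's free-energy barrier, in which two molecules become one saddle point, falls by 1.9 kcal/mol at 298.15 K (RT ln 24.46); the second reaction's, in which one species goes in, stays as it is. Apart from the standard state, the last step moves the first reaction's barrier by +0.2 and the second's by -1.3 kcal/mol: the low modes' treatment after Grimme.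

With two enamines going in on one side and one diamide on the other, going from enthalpy to free energy (harmonic, 1 atm) moves the first reaction's barrier by +13.5 and the second reaction's by +3.3 kcal/mol: the first reaction's step is the higher by 10.2 kcal/mol. At the saddle point of the enamine addition the two molecules are one structure, with C11-C1 and N7-C10 forming across the ring of four atoms. The first reaction: translation +10.6, rotation +5.5, vibrations -2.6 kcal/mol: together the step of +13.5 kcal/mol from enthalpy to free energy (harmonic, 1 atm). In the diamide, one molecule is still one structure at its saddle point, where C13-C3 breaks and C3-O12 forms. The second reaction: translation 0.0, rotation +0.2, vibrations +3.1 kcal/mol: together the step of +3.3 kcal/mol from enthalpy to free energy (harmonic, 1 atm). For the enamine pair and the diamide side by side, of the two steps from enthalpy to free energy, the motion of whole molecules (translation and rotation) gives +16.1 in the first reaction and +0.2 kcal/mol in the second reaction: in the first reaction the vibrations give back a part of what the lost motion costs. Counted over pairs in which one reaction starts from two molecules and the other from one, the step from enthalpy to free energy is the higher for the reaction from two molecules, as in 100 of 100 pairs of this kind. Where two molecules must meet, the saddle point has less freedom of motion than the separate molecules; the entropy lost, times the temperature, adds to the free-energy barrier. Beside reactions of the same build as the enamine addition, the first reaction's step from enthalpy to free energy (harmonic, 1 atm), +13.5 kcal/mol, lies between the first and the last tenth of the 346 reactions from two molecules, with no hydrogen among the atoms whose bonds form or break, whose changing bonds close a ring of four: median +13.6, first and last tenth +12.3 and +14.9 kcal/mol. The diamide has its own neighbours: among the 9,126 reactions from one molecule the step from enthalpy to free energy (harmonic, 1 atm) has a median of +0.4 and its first and last tenth at -0.7 and +1.7 kcal/mol: the second reaction's, +3.3 kcal/mol, lies above the last. Back at the opening question on the enamine addition and the carbamoyl migration, in electronic energy the second reaction's barrier is the higher by 11.9 kcal/mol; in free energy (low modes after Grimme, 1 M) the two lie within 1.0 kcal/mol of each other: the gap has closed to within that mark.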